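`[Pd+:5]([c:4]1c2n(ccc1)cc(c2)C(N[C@@H]1C2CCN(C1)CC2)=O)(<-[P:3](C)(c1ccccc1)C)<-[OH:1][B-:2](O)(O)[c:6]1ccc(cc1)F`

You asked what actually moves in this step. Begin with what stays put: on both sides Pd5 holds the indolizine carbon C4, the phosphorus P3 and the oxygen O1, and O1 stays on B2. C4 sits on the six-membered ring of the indolizine, while the five-membered ring carries the amide, whose nitrogen bears a quinuclidine cage, and all of that rides along untouched. Here is the whole step.

`[Pd+:5]([c:4]1c2n(ccc1)cc(c2)C(N[C@@H]1C2CCN(C1)CC2)=O)(<-[P:3](C)(c1ccccc1)C)<-[OH:1][B-:2](O)(O)[c:6]1ccc(cc1)F>>[Pd:5](<-[P:3](c1ccccc1)(C)C)([c:4]1c2n(ccc1)cc(C(N[C@H]1CN3CCC1CC3)=O)c2)([c:6]1ccc(cc1)F)<-[OH:1][B:2](O)O`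

What happens here is the transmetalation of an aryl boronate to palladium. Read the left side first: Pd5 bears a positive charge, B2 bears a negative one, and B2 carries hydroxyl groups, O1 and the para-fluorophenyl ring through C6. Both energies and geometries stem from OrbMol v2 (a neural network potential). On the other side of the arrow B2 is neutral, a boric acid hanging from Pd5 through O1. Pd5-C6 forms and C6-B2 breaks. The travelling group is the para-fluorophenyl ring. P3 belongs to dimethylphenylphosphine.

Now ask what the drawing leaves open. Does C6 already touch palladium before the step begins? Which atoms face each other once the ring is partway across? How far do the old and new bonds stretch, and do the bystanders on palladium feel it? What does the crossing cost?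

Take the first question. At the start C6 is bound to B2 and already reaches the fourth site on Pd5. For the second, look around the metal. At the saddle point C6 stands opposite P3, and O1 opposite C4. The angle P3-Pd5-C6 runs from 173° at the transition state to 175° in the second minimum. The angle C4-Pd5-C6 goes from 104° through 92° in the transition structure to 86°.

Next come the bonds in play. In the first minimum C6-B2 is 1.65 Å, at the transition state 2.00 Å. Pd5-C6 measures 2.14 Å at the saddle, against 2.33 Å in the first minimum and 2.03 Å in the second minimum.

Then the bystanders, taken in turn. At the saddle point Pd5-C4 reads 1.98 Å; it is 1.98 Å in the first minimum and 1.97 Å in the second minimum. Pd5-O1 moves from 2.14 Å in the first minimum to 2.16 Å in the transition structure. Pd5-P3 passes from 2.25 Å in the first minimum to 2.30 Å at the transition state and to 2.37 Å in the second minimum.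

Now for the price. The potential approximates ωB97M-V with def2-TZVPD. All the figures that follow come from that one source. Barriers count from the starting minimum, in gas-phase electronic energy, where nothing else is named. The climb from the first minimum to the transition state is a 12.5 kcal/mol barrier in electronic energy. One starting conformer underlies the barrier. With thermal terms added, the same climb becomes a barrier of 11.0 kcal/mol in free energy at 298 K, low modes treated after Grimme. Now compare the two ends of the step. End minus start comes to -0.6 kcal/mol in electronic energy, and the two count as level, and the free energy of the step at 298 K comes to -2.6 kcal/mol. That closes the walk through this step. The other steps of the cycle were not computed.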